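`C/[C:8]([CH3:1])=[C:6](\c1ccc(C#N)cc1)[CH:5]=[O:7]`

C8 carries two methyl groups, and the hydrogen H1 belongs to one of them, C1. C8 is doubly bonded to C6. C6 carries a benzene ring with a cyano group at the opposite ring position, and it also carries C5, the carbon of an aldehyde group whose oxygen is O7. The reacting atoms thus run from C1 through C8, C6 and C5 to O7, with the second methyl group on C8 and the ring on C6 as neighbours. The reaction as drawn is `C/[C:8]([CH3:1])=[C:6](\c1ccc(C#N)cc1)[CH:5]=[O:7]>>C[C:8](=[CH2:1])/[C:6](c1ccc(C#N)cc1)=[CH:5]\[OH:7]`.

What kind of step is this? As drawn, from left to right, this step is a [1,5] sigmatropic shift of hydrogen from a methyl group, cis to the carbonyl group, to the oxygen of an enone or enal, giving a dienol.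

Which bonds does the drawing change? H1-O7 forms and H1-C1 breaks. C1-C8 rises to a double bond, and C6-C5 rises to a double bond. C8-C6 drops to a single bond, and C5-O7 drops to a single bond.

At which level was the saddle point found? The saddle point and the minima on both sides were optimised at B3LYP-D3(BJ)/def2-SVP, in the gas phase, and every other level named here is a single point on those geometries. Unless something else is named, an energy here is an electronic energy at B3LYP-D3(BJ)/def2-SVP in the gas phase and a barrier is counted from the reactant at its lowest located minimum.

What does a change of level do to the barrier of this one saddle point? The first level to look at shares its basis set with the geometry's own level. Going from B3LYP-D3(BJ)/def2-SVP to B3LYP/def2-SVP//B3LYP-D3(BJ)/def2-SVP, in electronic energy in the gas phase, moves the barrier, counted from the reactant at its lowest located minimum, by 0.1 kcal/mol: the two values count as about the same. The next level has the name of the geometry's functional and another basis set. Going from B3LYP-D3(BJ)/def2-SVP to B3LYP-D3(BJ)/def2-TZVP//B3LYP-D3(BJ)/def2-SVP, in electronic energy in the gas phase, raises the barrier, counted from the reactant at its lowest located minimum, by 1.1 kcal/mol. Two levels remain, each with another functional, and they differ from each other in basis set. Going from B3LYP-D3(BJ)/def2-SVP to M06-2X/6-311+G(d,p)//B3LYP-D3(BJ)/def2-SVP, in electronic energy in the gas phase, raises the barrier, counted from the reactant at its lowest located minimum, by 3.2 kcal/mol. The last level of the series uses the functional met just before. Going from B3LYP-D3(BJ)/def2-SVP to M06-2X/def2-TZVP//B3LYP-D3(BJ)/def2-SVP, in electronic energy in the gas phase, raises the barrier, counted from the reactant at its lowest located minimum, by 2.7 kcal/mol.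

How high, then, is the saddle point at each of these levels? In the calculation, the barrier in electronic energy above the reactant at its lowest located minimum in the gas phase, always with the saddle point and the minima on both sides as optimised at B3LYP-D3(BJ)/def2-SVP, comes to 25.0 kcal/mol at B3LYP-D3(BJ)/def2-SVP, 25.1 kcal/mol at B3LYP/def2-SVP, 26.1 kcal/mol at B3LYP-D3(BJ)/def2-TZVP, 28.2 kcal/mol at M06-2X/6-311+G(d,p) and 27.7 kcal/mol at M06-2X/def2-TZVP.

And what separates the two minima at each level, taken in the same order? The calculation arrives at a reaction energy that comes to 7.2 kcal/mol in electronic energy between the reactant and the product, each at its lowest located minimum at B3LYP-D3(BJ)/def2-SVP in the gas phase. Next in the series stands a reaction energy that comes to 7.5 kcal/mol in electronic energy between the reactant and the product, each at its lowest located minimum at B3LYP/def2-SVP//B3LYP-D3(BJ)/def2-SVP in the gas phase. Then comes a reaction energy that comes to 6.3 kcal/mol in electronic energy between the reactant and the product, each at its lowest located minimum at B3LYP-D3(BJ)/def2-TZVP//B3LYP-D3(BJ)/def2-SVP in the gas phase. The series goes on with a reaction energy that comes to 4.9 kcal/mol in electronic energy between the reactant and the product, each at its lowest located minimum at M06-2X/6-311+G(d,p)//B3LYP-D3(BJ)/def2-SVP in the gas phase. It closes with a reaction energy that comes to 4.3 kcal/mol in electronic energy between the reactant and the product, each at its lowest located minimum at M06-2X/def2-TZVP//B3LYP-D3(BJ)/def2-SVP in the gas phase.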